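Look at the board, everyone, and read this step from left to right: `COC(OC)[C:1](=[O:3])[CH:10]=[C:8]=[O:9].[CH:6]#[CH:2]>>COC(OC)[c:1]1[o:3][cH:6][cH:2][c:8](=[O:9])[cH:10]1`. The forecaster thought that the central ketene carbon C8 would be the most electrophilic site in the molecule. It reasoned that the cumulated double bonds to O9 and C10 would make that carbon reactive, and that the conjugated acyl group at C1 would activate it further.

As drawn, from left to right, this step is a [4+2] cycloaddition of an alpha-oxoketene with an alkyne to a 4H-pyran-4-one. Partner A is `COC(OC)[C:1](=[O:3])[CH:10]=[C:8]=[O:9]`, which bears C1, O3, C8, O9 and C10, and partner B is `[CH:6]#[CH:2]`, which bears C2 and C6. Now read the drawing with me. Two bonds form, O3-C6 and C8-C2. O3 is the carbonyl oxygen on C1, and C8 is the carbon that carries O9. The product on the right holds a six-membered ring. The dimethoxymethyl group stays on C1.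

Where does that leave partner B? The forecaster judged partner B to be weak and unpolarized, with no donor group. It expected the pi system of partner B to reach toward C8 first. O3 should be a poor nucleophile by comparison, so its bond to C6 should trail. The forecaster pictured a short C8-C2 at the transition state and a clearly longer O3-C6.

And the height of the barrier? The forecaster argued that converting the triple bond of partner B would cost energy. It thought that the very reactive C8 would pay some of that back, and that the forming ring would add some stabilization. The forecaster weighed these and guessed a figure for the barrier. What about the look of the transition state? The forecaster reasoned that a clearly exothermic step would have a transition state that was not late. It concluded that the transition state would be central overall.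

Now open the calculation, and start with the geometry. What does the saddle point show for the carbon-carbon bond? The optimised structure has C8-C2 measuring 2.10 Å at the transition state. The forecast of 2.05 Å for C8-C2 was 0.05 Å too short, which counts as a hit. And the oxygen end of the ring? The computed saddle point has O3-C6 measuring 2.17 Å. The forecast of 2.55 Å for O3-C6 was 0.38 Å too long. For scale, you can hold these against O3-C6 measuring 1.35 Å at the product end of the path and C8-C2 measuring 1.47 Å.

You want energies now. Unless something else is named, an energy here is an electronic energy at ωB97M-V/def2-TZVP on geometries from B3LYP-D3(BJ)/def2-SVP in the gas phase, and a barrier is counted from the separated molecules. Across the whole step the calculation finds a -56.9 kcal/mol reaction energy in electronic energy between the separate, relaxed molecules of the two sides at ωB97M-V/def2-TZVP//B3LYP-D3(BJ)/def2-SVP in the gas phase. Which pair of frontier orbitals stands closer? The gap from the HOMO of partner B to the LUMO of partner A at B3LYP-D3(BJ)/def2-SVP, 6.4 eV, is smaller than the gap from the HOMO of partner A to the LUMO of partner B at B3LYP-D3(BJ)/def2-SVP, 8.0 eV. What does it cost to bring the two partners into shape at the saddle point? The 17.4 kcal/mol of electronic energy to distort partner A, the 8.3 kcal/mol of electronic energy to distort partner B and the electronic interaction energy of -9.1 kcal/mol between them add up to the barrier of 16.6 kcal/mol in electronic energy above the separated molecules at B3LYP-D3(BJ)/def2-SVP in the gas phase. One more figure for the same saddle point: the climb comes out as a barrier in electronic energy above the separated molecules at ωB97M-V/def2-TZVP//B3LYP-D3(BJ)/def2-SVP in the gas phase that comes to 23.5 kcal/mol. The blind forecast of 27.0 kcal/mol for the barrier in electronic energy above the separated molecules at ωB97M-V/def2-TZVP//B3LYP-D3(BJ)/def2-SVP in the gas phase was 3.5 kcal/mol too high.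

The last question is the look of this saddle point. The charges are IAO charges and the bond orders are of Wiberg's kind, in the IAO basis, at B3LYP-D3(BJ)/def2-SVP. The two forming bonds carry a C8-C2 bond order of 0.32 at the transition state and an O3-C6 bond order of 0.20. Around them, the frame of partner A shows a C1-C10 bond order of 1.25, an O3-C1 bond order of 1.60 and a C10-C8 bond order of 1.43. Partner B shows a C6-C2 bond order of 2.55. How far have the forming bonds come? C8-C2 has covered 30% of the way to its product bond order. O3-C6 has covered 17% of the way to its product bond order. On average the two forming bonds stand at 24% of their change in bond order. The blind forecast that the transition state would be central does not hold: the saddle point is early.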